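The forecaster thought at once of a four-centre swap between two closed-shell molecules, and it expected such a swap to cost a great deal. The two reactants are the imine `[H]/N=[CH:9]/C` and the peracid `C[C:3](=O)[O:7]O`. The products are the aldehyde `C[CH:3]=O` and `[H]/N=[C:9](/C)[O:7]O`. Read off the drawings, the job is plain enough. C9-H9 breaks and C3-O7 breaks. C3-H9 forms and O7-C9 forms. The four reacting atoms, C3, H9, C9 and O7, make a ring of four atoms at the transition state.

The forecaster reasoned that a ring this small would give poor overlap. It argued that no intermediate could be called on to ease the exchange. Some relief was expected: the forecaster pictured H9 going over to C3 with hydride character, and it thought that the nitrogen next to C9 would steady the positive character building up there. In the forecaster's view the hydroperoxy group should leave C3 fairly willingly, and its oxygen O7 could begin to bind C9. Against that, the forecaster judged that the hydrogen on the imine carbon would be firmly bound and that the peracid would give up the stabilisation of its ester-type group. The barrier was therefore expected to be very high.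

On the geometry, the forecaster pictured the bond from C3 to O7 as stretched a good way, leaving an acylium-like piece facing a hydroperoxide-like oxygen. It expected H9 to bridge the two carbons, with its old bond to C9 clearly lengthened. The forecaster reasoned that both breaking bonds would be stretched while neither new bond would be complete, so it expected a central transition state.

The saddle point and the energies are the RGD1 data set's: electronic energies at B3LYP-D3/TZVP in the gas phase, each side as the set optimised it, each molecule on its own. The set assigned the saddle point to this reaction with a trained classifier and reports no path followed from it at a DFT level. Bond orders (Wiberg, IAO basis) and IAO charges are ours, at B3LYP-D3(BJ)/def2-SVP on the set's geometries.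

The hydrogen comes up for inspection to begin with. The optimised saddle point has C9-H9 measuring 1.44 Å at the transition state, and the forecast of 1.40 Å for C9-H9 is 0.04 Å shorter than the calculated value and counts as a hit. On the acyl side of the bridge the same structure shows C3-H9 measuring 1.27 Å. The bond orders for this hydrogen are a C9-H9 bond order of 0.34 and a C3-H9 bond order of 0.54.

Next the two bonds to oxygen. The geometry has C3-O7 measuring 1.85 Å. For that distance, the forecast of 2.00 Å for C3-O7 is 0.15 Å longer than the calculated value and counts as a hit. The contact from the same oxygen to the imine carbon appears as O7-C9 measuring 2.09 Å. In bond-order terms, the bond order of C3-O7 at the transition state, 0.42, is larger than that of C9-H9, 0.34, and the bond order of C3-H9 at the transition state, 0.54, is larger than that of O7-C9, 0.25.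

How far has each bond come at the saddle point? For the hydrogen pair, C9-H9 has made 63% of its change in bond order at the transition state, and C3-H9 has made 60% of its change in bond order. For the oxygen pair, C3-O7 has made 59% of its change in bond order, and O7-C9 has made 25% of its change in bond order. At the transition state, C3-H9, C9-H9 and C3-O7 are about equally far along. C3-O7 is further along than O7-C9 at the transition state. On average the four forming and breaking bonds stand at 52% of their change in bond order at the transition state. As to where the saddle point sits between the two sides, the blind forecast that the transition state would be central holds: this is a central transition state.

That leaves the energies. The balance between the two sides is a reaction energy that comes to 6.0 kcal/mol. For the way back the calculation finds a 58.9 kcal/mol reverse barrier above the separate products. In the forward direction the exchange has a barrier of 64.9 kcal/mol above the separate reactants; the blind forecast of 80.0 kcal/mol for the barrier lies 15.1 kcal/mol over the calculated value. A second calculation, at the more reliable ωB97M-V/def2-TZVP//B3LYP-D3(BJ)/def2-SVP and with each molecule at its lowest located minimum, gives this step a forward barrier of 76.5 kcal/mol and a reaction energy of +11.0 kcal/mol.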